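In the reaction as drawn, `CO/[CH:1]=[CH:5]/CCC/[CH:2]=[C:4](\C(F)(F)F)[CH:7]=[CH2:3]>>CO[C@H:1]1[CH2:3][CH:7]=[C:4](C(F)(F)F)[C@H:2]2CCC[C@@H:5]21`, a methoxy group sits on C1 and a trifluoromethyl group sits on C4, next to the reacting atom C2. As drawn, from left to right, this step is an intramolecular Diels-Alder reaction.

The reactant `[CH2:3]=[CH:7]/[C:4](=[CH:2]/CCC/[CH:5]=[CH:1]/OC)C(F)(F)F` is a single open chain and holds three carbon-carbon double bonds: C1-C5, C4-C2 and C3-C7. C1 carries the methoxy group and one hydrogen. C5 carries one hydrogen and a chain of three methylene groups, and the far end of that chain is attached to C2, which also carries one hydrogen. The bond C7-C4 joins the double bonds C4-C2 and C3-C7, and C3 is a methylene end.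

The product `CO[C@H:1]1[CH2:3][CH:7]=[C:4](C(F)(F)F)[C@H:2]2CCC[C@H:5]12` is bicyclic. Its six-membered ring consists of C1, C3, C7, C4, C2 and C5. This ring shares the bond C2-C5 with a five-membered ring, whose remaining three atoms are the methylene carbons of the chain. Two bonds form, C3-C1 and C2-C5, and no link between two atoms is lost. C1-C5, C4-C2 and C3-C7 each drop to a single bond, while C7-C4 rises to a double bond. C3 is now a ring methylene group between C1 and C7. C1, C2 and C5 are stereocentres in the product as drawn, and each carries one hydrogen.

A reaction energy is the difference between the reactant and the product, each at its lowest located minimum; the two levels differ in how the energy is computed, not in the structures: the geometries are those of B3LYP-D3(BJ)/def2-SVP; all energies are electronic energies in the gas phase. At B3LYP-D3(BJ)/def2-SVP this step's reaction energy is -34.7 kcal/mol; at ωB97M-V/def2-TZVP it is -38.6 kcal/mol; the shift is -3.9 kcal/mol. Within the class, over 360 counted steps, the median shift is -3.7 kcal/mol and eight of ten fall between -4.9 kcal/mol and -2.0 kcal/mol; this step is among those counted and lies inside that span. As to a further step of the class, take 3.7 kcal/mol off the value at B3LYP-D3(BJ)/def2-SVP, and the result estimates that step's reaction energy at ωB97M-V/def2-TZVP, usually to within 1.7 kcal/mol (how far that span reaches from its median); what the margin covers is the shift's spread among the counted steps, not the error of either level. Worked on this step, -34.7 kcal/mol less 3.7 kcal/mol makes -38.4 kcal/mol, against -38.6 kcal/mol at ωB97M-V/def2-TZVP; the difference, 0.2 kcal/mol, is inside the margin.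

How often such an estimate holds was counted on some computed cases of the class; for further cases it may hold less often.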